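Let us start with what is drawn. The ketene `NC(=O)[CH:7]=[C:5]=O` has a chain of three cumulated atoms: C7, then C5, then the terminal oxygen. C7 carries one hydrogen and the primary amide group; C5 carries nothing but its two double bonds. The partner is dihydrogen, `[H][H]`, with atoms Ha and Hb. In the product `NC(=O)[CH2:7][CH:5]=O` C5 has become an aldehyde carbon and C7 a methylene carbon between two carbonyl groups. We can list the changes from that. C7-Ha forms, C5-Hb forms, Ha-Hb breaks, and C7-C5 drops to a single bond. The reacting atoms C7, C5, Hb and Ha form a ring of four atoms at the transition state.

What would one expect from the structures alone? The forecaster reasoned that C5 should be the electrophilic carbon of the ketene, and it thought that the amide group would make C7 a weaker nucleophile. The forecaster pictured Hb leaving as a hydride-like unit toward C5, so that Ha-Hb would change before C7-Ha. It reasoned that a proton-like Ha would settle on C7 only afterwards, so the path was expected to run in two stages. The forecaster argued that four-centre additions of dihydrogen should be costly, and it thought that a hydride-accepting C5 would ease the cost somewhat. It reasoned that a release of energy overall would balance the climb, so that the transition state should be central.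

Now we walk the path from the reactant end. Two conventions go on the board before any number: energies are given in electronic energy at B3LYP-D3(BJ)/def2-SVP in the gas phase, unless something else is named, and a barrier is counted from the complex of the two partners; and the charges are IAO charges and the bond orders are of Wiberg's kind, in the IAO basis.

We stop on the way up and look at where the two hydrogens stand relative to their carbons: at 23% of the stretch of the path in which the bonds change the electronic energy at B3LYP-D3(BJ)/def2-SVP in the gas phase is 35.2 kcal/mol above the complex of the two partners, with C7-Ha at 2.00 Å (bond order 0.03), C5-Hb at 1.66 Å (0.15), Ha-Hb at 0.79 Å (0.73).

Where is the top? In the calculation the transition state comes at 51% of the stretch of the path in which the bonds change. The climb to it comes out as a barrier of 51.5 kcal/mol in electronic energy above the complex of the two partners at B3LYP-D3(BJ)/def2-SVP in the gas phase. A single-point check on the same geometries gives a barrier of 53.6 kcal/mol in electronic energy above the complex of the two partners at ωB97M-V/def2-TZVP//B3LYP-D3(BJ)/def2-SVP in the gas phase. On the height, then, the blind forecast of 40.0 kcal/mol for the barrier in electronic energy above the complex of the two partners at B3LYP-D3(BJ)/def2-SVP in the gas phase was 11.5 kcal/mol too low. As for the location of the top, the blind forecast that the transition state would be central holds: judged by how far the bond changes have come, the transition state is central.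

How do the three bonds stand against one another? We have a marker for each of them. Ha-Hb reaches half of its change at 39% of the stretch of the path in which the bonds change. C5-Hb reaches half of its change at 47% of that stretch. C7-Ha reaches half of its change at 63% of that stretch. At the top itself we can also say this much: at the transition state, C5-Hb is further along than C7-Ha, and at the transition state, Ha-Hb is further along than C7-Ha. Now the sequence. The blind forecast that Ha-Hb would change before C7-Ha along the path has the numbers leaning in its favour: they put Ha-Hb ahead, though not by enough on every measure for a firm call. The forecast that the path would run in two stages does not hold: along the path the bonds change in one stage.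

What remains is the product end, where we look at the two new bonds to hydrogen and at the distance between Ha and Hb: at 97% of the stretch of the path in which the bonds change the electronic energy at B3LYP-D3(BJ)/def2-SVP in the gas phase is 4.5 kcal/mol below the complex of the two partners, with C7-Ha at 1.15 Å (bond order 0.80), C5-Hb at 1.13 Å (0.88), Ha-Hb at 1.90 Å (0.00).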